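The forecaster's first thought on seeing the structures was that a carboxamide carbon would have to hop from one end of a double bond to the other. I start there too and write the step down: `C/[C:2](C#N)=[C:8](\[OH:6])[C:1](N)=O>>[H]/[O+:6]=[C-:8]/[C:2](C)(C#N)[C:1](N)=O`.

Let me read the drawing. In `C/[C:2](C#N)=[C:8](\[OH:6])[C:1](N)=O`, C2 and C8 are joined by a double bond. C2 carries a methyl group and a cyano group. C8 carries the hydroxyl oxygen O6 and the carboxamide carbon C1. In `[H]/[O+:6]=[C-:8]/[C:2](C)(C#N)[C:1](N)=O`, C2 has four carbon neighbours: methyl, cyano, C1 and C8. C8 keeps two neighbours, O6 and C2, and is drawn with a negative formal charge next to a positive O6. The bookkeeping is short. C1-C2 forms. C8-C1 breaks. The three atoms C1, C2 and C8 make the ring of the transition state.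

Now the forecast, before any number. The forecaster reasoned that the divalent carbon left at C8 should be very costly next to a closed-shell enol. It reasoned that the step would therefore be strongly uphill. From that it inferred that the transition state should be late, and that it would look like the product with C1 already largely attached to C2. The forecaster pictured C1 bridging C2 and C8, partly bonded to both. The forecaster assumed that the reverse shift would cost almost nothing from the product side, so that the forward barrier should sit close to the reaction energy. For the geometry it expected the forming bond to be already short, and it expected the breaking bond to be well stretched.

I go to the geometry. I take the forming bond. The calculation gives C1-C2 at 1.93 Å at the transition state, and the forecast of 1.75 Å for C1-C2 is 0.18 Å shorter than the calculated value. For reference, the calculation gives C1-C2 at 1.58 Å at the product end of the path.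

Now the breaking bond. It starts as C8-C1 at 1.52 Å at the reactant end of the path. At the saddle point the calculation gives C8-C1 at 1.95 Å at the transition state, and the forecast of 1.95 Å for C8-C1 is exactly the calculated value and counts as a hit.

Is this really one motion? As the calculation has it, the path runs in one stage. The saddle point carries a single imaginary frequency of 533i cm-1. Within that mode, C1-C2 makes up 40% of the stretching of the two forming and breaking bonds in the imaginary mode, and C8-C1 makes up 60% of the stretching of the two forming and breaking bonds in the imaginary mode.

How far along are the bonds? I need a convention: the bond orders are of Wiberg's kind, in the IAO basis and the charges are IAO charges, at B3LYP-D3(BJ)/def2-SVP. The calculation gives C1-C2 with a bond order of 0.44 at the transition state and C8-C1 with a bond order of 0.37. The two flanking bonds come out as C8-O6 with a bond order of 1.25 and C8-C2 with a bond order of 1.24. In terms of progress, C1-C2 has made 52% of its change in bond order, and C8-C1 has made 63% of its change in bond order. By the calculation, on average the two forming and breaking bonds stand at 57% of their change in bond order. It also gives a synchronicity of 0.90 at the transition state. On the position of the transition state: the blind forecast that the transition state would be late does not hold: this is a central transition state.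

One look at C8, the atom that ends up divalent. The calculation gives a charge of 0.19 e on C8 at the reactant end of the path and then a charge of -0.07 e on C8 at the transition state.

The energies remain. The convention comes in here: barriers are counted from the minimum at the reactant end of the path; unless something else is named they are given in electronic energy, in the gas phase, at ωB97M-V/def2-TZVP//B3LYP-D3(BJ)/def2-SVP. Between the two minima the calculation gives a reaction energy of 55.5 kcal/mol in electronic energy between the minima at the two ends of the path at ωB97M-V/def2-TZVP//B3LYP-D3(BJ)/def2-SVP in the gas phase. For the climb to the saddle point it gives a 74.7 kcal/mol barrier in electronic energy above the minimum at the reactant end of the path at ωB97M-V/def2-TZVP//B3LYP-D3(BJ)/def2-SVP in the gas phase. At this level the barrier lies further above the reaction energy than forecast, so the reverse shift costs more than the forecaster assumed. On the barrier: the blind forecast of 65.0 kcal/mol for the barrier in electronic energy above the minimum at the reactant end of the path at ωB97M-V/def2-TZVP//B3LYP-D3(BJ)/def2-SVP in the gas phase lies 9.7 kcal/mol under the calculated value.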